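Let us begin with what sits on the reacting atoms; you can read all of it off the drawing. Here is the reaction: `C[N:8]([C:5](C(F)F)=[O:9])[SiH:6](C)C>>C/[N:8]=[C:5](\C(F)F)[O:9][SiH:6](C)C`. Take the left side. What does the nitrogen N8 carry? Three groups: a methyl group, the carbonyl carbon C5 and the silicon Si6. Si6 in turn bears one hydrogen and two methyl groups, so you are looking at a dimethylsilyl group on nitrogen. C5 carries the doubly bonded oxygen O9 and a difluoromethyl group. The left-hand structure is an amide with silicon on its nitrogen.

Now the right side. What has changed? Si6 still carries its hydrogen and its two methyl groups, but it stands on O9. N8 keeps its methyl group and is doubly bonded to C5, and C5 keeps its difluoromethyl group. Count the atoms and you find the same ones on both sides: this is an isomerisation, and the one group that has changed its place is the silyl group.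

So which bonds must change? Silicon leaves nitrogen and lands on oxygen: Si6-O9 forms and Si6-N8 breaks. N8 and O9 are both attached to C5, so the silicon passes from one end of a nitrogen-carbon-oxygen chain to the other. What happens at C5? On the left it has a double bond to O9 and a single bond to N8; on the right those two have traded places. C5-O9 drops to a single bond and N8-C5 rises to a double bond. You will find no formal charge on either side as drawn. So how high is the barrier between these two structures?

Energies are electronic, at B3LYP-D3(BJ)/def2-SVP; the barrier is counted from the minimum at the reactant end of the path; each number in a solvent rests on single points at the gas-phase geometries and is set against the gas phase; 0.5 kcal/mol or less counts as about the same. The calculation gives the passage of Si6 from N8 to O9 a barrier of 18.3 kcal/mol in the gas phase. C5 stays bonded to N8 and to O9 on both sides of the reaction. Acetonitrile raises the barrier by 0.6 kcal/mol in the conductor-like model and raises it by 0.3 kcal/mol in SMD: the second counts as about the same as in the gas phase. Toluene raises the barrier by 0.3 kcal/mol in the conductor-like model and raises it by 0.3 kcal/mol in SMD: both count as about the same as in the gas phase. The hydrogen and the two methyl groups stay on Si6 in both drawn structures. Acetonitrile and toluene leave the barrier about where the other does, 0.3 kcal/mol apart, both in the conductor-like model. Charges are IAO charges. The labelled atoms are the carbonyl carbon C5, the nitrogen N8, the oxygen O9 and the silicon Si6, and at them Si6-O9 forms, Si6-N8 breaks, N8-C5 rises to a double bond and C5-O9 drops to a single bond. At the transition state the labelled atoms bear about as much charge, signs aside, as at the reactant end of the path. Of every 100 steps computed alike whose labelled atoms bear about as much charge, signs aside, at the transition state, acetonitrile in the conductor-like model lowers the barrier in 48, leaves it about the same in 35 and raises it in 17: this step is one of the 17 with the higher barrier; in SMD acetonitrile leaves this step's barrier about the same.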